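The bonds to make and break can be read from the reaction as drawn: `c1(C(=O)c2c(C)nc3c(c2)c(cc([c:9]3[O-:2])Br)Br)ccccc1.[CH3:3][Br:1]>>c1ccc(C(c2cc3c(Br)cc(Br)[c:9](c3nc2C)[O:2][CH3:3])=O)cc1.[Br-:1]`. O2-C3 forms and C3-Br1 breaks. In kind, the step is a halide displacement at carbon by an aryloxide.

What sits at the reacting atoms? O2 bears the negative charge of the substrate and is bonded to the ring carbon C9. One neighbour of C9 carries a ring bromine; the other is the ring-fusion carbon bonded to the ring nitrogen. The ring that holds C9 carries two bromines, neither of them Br1, and the ring with the nitrogen carries a methyl group and a benzoyl group. C3 carries three hydrogens and Br1. In the product C3 carries O2 in place of Br1, and the negative charge sits on Br1 as bromide.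

How close do O2 and C3 come at the transition state, and how far are C3 and Br1 apart there? The transition state has lengths of 2.02 Å for O2-C3 and 2.40 Å for C3-Br1 in the transition structure. For comparison, the computation shows O2-C3 measuring 1.45 Å in the path's last minimum and a C3-Br1 distance of 1.96 Å at the reactant end of the path.

How much bonding do those distances carry? Here, GFN2-xTB supplied both the charges and the Wiberg bond orders. The saddle point shows an O2-C3 bond order of 0.31 in the transition structure, beside a C3-Br1 bond order of 0.59.

Does the bond from O2 into the ring take part as well? The same structure has a C9-O2 bond order of 1.39.

Which partner gives electrons, and which receives them? The substrate has given up charge at the saddle point, and the bromomethane has taken up charge at the saddle point.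

What remains is the cost of reaching this structure. The neural network potential OrbMol v2 gave geometries and energies. Gas-phase electronic energy is meant, counted from the complex of both partners, unless said otherwise. The step comes out with a barrier of 16.7 kcal/mol. The path was traced from a single initial conformer. The potential was fitted to ωB97M-V/def2-TZVPD.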